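The ring in which the bonds change is to be read from the reaction as drawn: `N#C[C:6]#[N+:2][O-:1].CC[C:8](C(=O)OC)=[CH2:5]>>CC[C@:8]1(C(=O)OC)[C:6](C#N)=[N:2][O:1][CH2:5]1`.

As drawn, from left to right, this step is a 1,3-dipolar cycloaddition of a nitrile oxide to an alkene.

What are the two molecules on the left? The one holding C6, N2 and O1 is the nitrile oxide: C6 is triply bonded to N2, N2 bears a formal positive charge and O1 a formal negative charge. The other is the alkene, with its double bond between C8 and C5.

What stands on the right? One neutral molecule, built on a ring of five atoms that runs C6, N2, O1, C5, C8 and back to C6.

Which bonds are new, and which are gone? C6-C8 forms, and O1-C5 forms. C6-N2 drops to a double bond, and C8-C5 drops to a single bond. The formal charges on N2 and O1 are gone from the product.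

What sits at the reacting atoms? A cyano group stands on C6. C8 carries an ethyl group and a methyl ester group, and C5 is a methylene end. In the product C8 is a stereocentre, drawn as one of its two mirror forms.

The class is one in which two molecules become one; the level is B3LYP-D3(BJ)/def2-SVP in the gas phase, for geometries and harmonic frequencies too; a reaction energy here is the product side's energy less the reactant side's, taken between the separate, relaxed molecules of the two sides. This step has an electronic reaction energy of -39.7 kcal/mol; with zero-point energy it stands at -36.7 kcal/mol: a correction of +3.0 kcal/mol. Every vibration keeps some energy even at absolute zero, its zero-point energy; where two molecules join, part of their translation and rotation turns into new vibrations, which add to the product side's zero-point energy. Taking every class together, over 22,029 computed steps in which two molecules become one, none larger than 28 non-hydrogen atoms, the middle one of the corrections is +4.5 kcal/mol; four in five stay between +3.4 kcal/mol and +5.6 kcal/mol; so a step of no known class is estimated by its electronic reaction energy plus 4.5 kcal/mol, with 1.1 kcal/mol as the margin. That margin comes from the classes counted, most of them cycloadditions, and holds less often outside them. Set apart as this class, 1,539 counted steps show a median correction of +3.8 kcal/mol, with +3.0 kcal/mol to +4.6 kcal/mol for four in five; this step's own correction lies at the lower end of that range. With the class known, add 3.8 kcal/mol to a further step's electronic reaction energy to get the one with zero-point energy, with a margin of 0.8 kcal/mol, that range's farthest reach from its median; what the margin covers is the correction's spread, not the error of a reaction energy. Worked on this step, the rule by the count of molecules gives -35.2 kcal/mol; computed: -36.7 kcal/mol; 1.5 kcal/mol apart, outside the count's margin of 1.1 kcal/mol. With the class's median instead, -39.7 kcal/mol plus 3.8 kcal/mol makes -35.9 kcal/mol, 0.8 kcal/mol away from the computed -36.7 kcal/mol, inside the class's margin of 0.8 kcal/mol; of the two the class's rule lands nearer. This step's electronic reaction energy is better taken from ωB97M-V/def2-TZVP, which on the same geometries gives -49.7 kcal/mol.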